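Seeing the drawn reaction `Fc1ccccc1[C:4]#[N+:6][S-:1].C[C:8]#[C:3]C=O>>C[c:8]1[c:4](-c2ccccc2F)[n:6][s:1][c:3]1C=O`, the forecaster reasoned that the sulfur-bearing dipole should add across the triple bond of the aldehyde. As drawn, from left to right, this step is a 1,3-dipolar cycloaddition of a nitrile sulfide to an alkyne. The two molecules need names before anything further is read from them: partner A is `Fc1ccccc1[C:4]#[N+:6][S-:1]`, which bears S1, C4 and N6, and partner B is `C[C:8]#[C:3]C=O`, which bears C3 and C8. In partner A the fluorophenyl ring stands on C4, and N6 lies between C4 and S1, with a formal positive charge on N6 and a formal negative charge on S1. In partner B a methyl group stands on C8 and an aldehyde group on C3, and a triple bond joins those two carbons. Two new bonds form, C4-C8 and S1-C3. The product holds a five-membered ring of three carbon atoms, one nitrogen atom and one sulfur atom. The methyl, aldehyde and fluorophenyl groups stay on that ring.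

The forecaster assumed that the aldehyde group would pull electron density from the alkyne. It reasoned that partner A should react readily with a partner B so activated. The forecaster reasoned that the large sulfur atom would keep its bonds long even when complete, so S1-C3 should stand considerably longer than C4-C8 at the transition state. It concluded that the strongly exothermic closure of the ring should make the transition state early. It pictured both new bonds as still long at that point.

The calculation locates a saddle point with a single imaginary frequency of 367i cm-1, and the path has a single stage. Its height is the natural place to begin. Barriers are counted from the separated molecules; unless something else is named they are given in electronic energy, in the gas phase, at ωB97M-V/def2-TZVP//B3LYP-D3(BJ)/def2-SVP. The barrier in electronic energy above the separated molecules in the gas phase, always with the saddle point and the minima on both sides as optimised at B3LYP-D3(BJ)/def2-SVP, comes to 5.9 kcal/mol at B3LYP-D3(BJ)/def2-SVP, 5.5 kcal/mol at PBE0-D3(BJ)/def2-SVP, 7.6 kcal/mol at PBE0-D3(BJ)/def2-TZVP, 11.9 kcal/mol at ωB97X-D/6-311+G(d,p) and 10.1 kcal/mol at ωB97M-V/def2-TZVP. The blind forecast of 9.5 kcal/mol for the barrier in electronic energy above the separated molecules at ωB97M-V/def2-TZVP//B3LYP-D3(BJ)/def2-SVP in the gas phase came out 0.6 kcal/mol too low, which counts as a hit.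

The same saddle point can be divided into what each partner pays in shape and what the two receive from each other. The 14.7 kcal/mol of electronic energy to distort partner A, the 9.4 kcal/mol of electronic energy to distort partner B and the electronic interaction energy of -18.2 kcal/mol between them add up to the barrier of 5.9 kcal/mol in electronic energy above the separated molecules at B3LYP-D3(BJ)/def2-SVP in the gas phase. Turning to the frontier orbitals of the separated partners, the gap from the HOMO of partner B to the LUMO of partner A at B3LYP-D3(BJ)/def2-SVP, 5.3 eV, is larger than the gap from the HOMO of partner A to the LUMO of partner B at B3LYP-D3(BJ)/def2-SVP, 4.0 eV. Charges and bond orders need a convention of their own: the charges are IAO charges and the bond orders are of Wiberg's kind, in the IAO basis, at B3LYP-D3(BJ)/def2-SVP. The flow of charge between the partners comes next. Partner A has given up 0.10 e of charge at the transition state, and partner B has taken up 0.10 e of charge at the transition state.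

Going from the gas phase to the SMD (solvation model based on density) continuum model of acetonitrile at B3LYP-D3(BJ)/def2-SVP, in electronic energy, raises the barrier, counted from the separated molecules, by 2.9 kcal/mol. Going from the gas phase to the SMD (solvation model based on density) continuum model of toluene at B3LYP-D3(BJ)/def2-SVP, in electronic energy, raises the barrier, counted from the separated molecules, by 2.5 kcal/mol. At the other end of the path lies the product, with a -86.4 kcal/mol reaction energy in electronic energy between the separate, relaxed molecules of the two sides at ωB97M-V/def2-TZVP//B3LYP-D3(BJ)/def2-SVP in the gas phase.

The geometry of the saddle point can now be taken one forming bond at a time. The carbon-carbon contact is the place to start. The path closes on C4-C8 at 1.44 Å at the product end of the path, and the optimised saddle point has C4-C8 at 2.24 Å at the transition state. The forecast of 2.25 Å for C4-C8 came out 0.01 Å too long, which counts as a hit. The sulfur-carbon contact is the second to read. Its end point is S1-C3 at 1.74 Å at the product end of the path, and the saddle point has S1-C3 at 2.75 Å at the transition state. The forecast of 2.60 Å for S1-C3 came out 0.15 Å too short, which counts as a hit. The imaginary mode tells how the two contacts share the motion across the saddle point. Of the stretching of the two forming bonds in the imaginary mode, C4-C8 makes up 85%, and of the stretching of the two forming bonds in the imaginary mode, S1-C3 makes up 15%.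

How far the bonds have come is the remaining question. The saddle point carries a bond order of 0.27 for C4-C8 at the transition state and a bond order of 0.19 for S1-C3. The bonds drawn as triple in the partners belong to the same question, and they carry a bond order of 2.14 for C4-N6 and a bond order of 2.46 for C8-C3. C4-C8 has made 22% of its change in bond order, and S1-C3 has made 17% of its change in bond order. On average the two forming bonds stand at 19% of their change in bond order. The blind forecast that the transition state would be early holds: the transition state is early.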